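Start with the groups in `COC(=O)[C:7]([C:9](C)=[CH2:6])=[CH2:5].FC(F)C[CH:3]=[O:4]>>COC(=O)[C:7]1=[C:9](C)[CH2:6][C@H:3](CC(F)F)[O:4][CH2:5]1`. C7 carries the ester group and C9 a methyl group, and these two carbons stand between the methylene ends C5 and C6. C3 is the aldehyde carbon, double-bonded to O4, and it carries a chain that ends in a difluoromethyl group.

The step drawn here, read from left to right, is a hetero-Diels-Alder reaction of a diene with a heterodienophile.

Which bonds must change? C6-C3 forms and C5-O4 forms, so a ring of six atoms closes in the product. C3-O4 drops to a single bond, as do C6-C9 and C7-C5, and C9-C7 rises to a double bond. The saddle point on this path is endo.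

What should the structures promise? The forecaster reasoned that a carbonyl partner would be a poor one for an ordinary diene because its pi bond would be strong and the frontier orbitals would match poorly. It reasoned that the ester group on C7 would worsen the match of electron demand, while it judged that the methyl group on C9 would enrich C6. The forecaster expected the difluoromethyl group to make the aldehyde somewhat more electrophilic. It concluded that the barrier would stand above that of an alkene partner.

The forecaster pictured the reaction as trading a carbon-carbon pi bond and a carbon-oxygen pi bond for two sigma bonds. It reasoned that a carbonyl partner would release less energy than an all-carbon one, and it expected the ester group to stay conjugated with the ring alkene. It concluded that the reaction would run downhill.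

How high is the saddle point? Unless the sentence names something else, read every energy as electronic energy at ωB97M-V/def2-TZVP on geometries from B3LYP-D3(BJ)/def2-SVP in the gas phase and every barrier as measured from the separated molecules. The calculation arrives at a barrier that comes to 18.3 kcal/mol above the separated molecules, in electronic energy at ωB97M-V/def2-TZVP//B3LYP-D3(BJ)/def2-SVP in the gas phase. The blind forecast of 28.0 kcal/mol for the barrier in electronic energy above the separated molecules at ωB97M-V/def2-TZVP//B3LYP-D3(BJ)/def2-SVP in the gas phase lies 9.7 kcal/mol over the calculated value.

What happens when the kind of energy changes? Zero-point energy enters first, giving a barrier that comes to 20.2 kcal/mol above the separated molecules, in electronic energy with zero-point energy at ωB97M-V/def2-TZVP//B3LYP-D3(BJ)/def2-SVP in the gas phase. The enthalpy of activation is the enthalpy difference between the transition state and the starting point of the count. For this quantity the calculation has a barrier that comes to 19.5 kcal/mol above the separated molecules, in enthalpy at ωB97M-V/def2-TZVP//B3LYP-D3(BJ)/def2-SVP in the gas phase. Free energy comes out as a barrier that comes to 33.7 kcal/mol above the separated molecules, in free energy (harmonic, 1 atm) at ωB97M-V/def2-TZVP//B3LYP-D3(BJ)/def2-SVP in the gas phase. Another treatment of the low modes yields a barrier that comes to 34.4 kcal/mol above the separated molecules, in free energy (low modes after Grimme, 1 atm) at ωB97M-V/def2-TZVP//B3LYP-D3(BJ)/def2-SVP in the gas phase. The other standard state brings a barrier that comes to 31.8 kcal/mol above the separated molecules, in free energy (harmonic, 1 M) at ωB97M-V/def2-TZVP//B3LYP-D3(BJ)/def2-SVP in the gas phase. Both changes at once produce a barrier that comes to 32.5 kcal/mol above the separated molecules, in free energy (low modes after Grimme, 1 M) at ωB97M-V/def2-TZVP//B3LYP-D3(BJ)/def2-SVP in the gas phase.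

Where else can the count begin? The two partners also form a complex, the minimum at the reactant end of the path, and from there the calculation shows a barrier that comes to 24.2 kcal/mol above the complex of the two partners, in electronic energy at ωB97M-V/def2-TZVP//B3LYP-D3(BJ)/def2-SVP in the gas phase. From the same complex, free energy shows a barrier that comes to 28.7 kcal/mol above the complex of the two partners, in free energy (harmonic, 1 atm) at ωB97M-V/def2-TZVP//B3LYP-D3(BJ)/def2-SVP in the gas phase.

How far apart do the two zeros lie?

Counted from the complex of the two partners the barrier in electronic energy at B3LYP-D3(BJ)/def2-SVP in the gas phase is 7.4 kcal/mol higher than counted from the separated molecules. The depth of the complex is no sharp number here: in a double-zeta basis close partners borrow each other's basis functions, and that lowers both the complex and the transition state by a few kcal/mol against the separated molecules.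

Where does the step lead? The path spans a -23.9 kcal/mol reaction energy between the minima at the two ends of the path, in electronic energy at ωB97M-V/def2-TZVP//B3LYP-D3(BJ)/def2-SVP in the gas phase. It also spans a -23.5 kcal/mol reaction energy between the minima at the two ends of the path, in electronic energy at B3LYP-D3(BJ)/def2-SVP in the gas phase. The step has a -35.0 kcal/mol reaction energy between the separate, relaxed molecules of the two sides, in electronic energy at ωB97M-V/def2-TZVP//B3LYP-D3(BJ)/def2-SVP in the gas phase. The blind forecast of -20.0 kcal/mol for the reaction energy in electronic energy between the separate, relaxed molecules of the two sides at ωB97M-V/def2-TZVP//B3LYP-D3(BJ)/def2-SVP in the gas phase lies 15.0 kcal/mol over the calculated value.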